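I start with what is drawn. One partner is `[CH:8]#[N+:5][NH-:3]`, a chain of three heavy atoms. C8 sits at one end and carries one hydrogen. N5 is in the middle with the formal positive charge. N3 is at the other end, carries one hydrogen and holds the formal negative charge. The other partner is `COC[C:2](C)=[CH2:4]`. Its double bond joins C4 and C2. C4 is a plain methylene end. C2 bears two carbon groups, a methyl group and a methoxymethyl group.

Now the product, `COC[C@:2]1(C)[NH:3][N:5]=[CH:8][CH2:4]1`. It is a ring made of C2, N3, N5, C8 and C4. I check the links one by one. C8-C4 forms. N3-C2 forms. C4-C2 drops to a single bond. Between C8 and N5 a triple bond is drawn on the reactant side and a double bond on the product side. C2 keeps its methyl group and its methoxymethyl group and becomes a stereocentre in the ring. At the saddle point the reacting atoms form a ring of five atoms.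

That leaves me with questions. Where on the path does the transition state lie? How long are the two new bonds near it? How high is the barrier? Does the path run in one go or with a stop on the way?

Conventions come next, once each. For the bond data, the charges are IAO charges and the bond orders are of Wiberg's kind, in the IAO basis. For the energies, what follows is electronic energy at B3LYP-D3(BJ)/def2-SVP in the gas phase wherever nothing else is named, with each barrier counted from the complex of the two partners.

I walk in from the reactant end and stop on the climb, watching the two gaps that must close. In the calculation, 26% into the stretch of the path in which the bonds change, the electronic energy at B3LYP-D3(BJ)/def2-SVP in the gas phase stands at 9.0 kcal/mol above the complex of the two partners; C8-C4 is 2.38 Å long (bond order 0.20), N3-C2 is 2.52 Å long (0.14).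

Next I want the top itself. On the computed path, the transition state lies at 32% of the stretch of the path in which the bonds change. As a verdict on that position, judged by how far the bond changes have come, the transition state is early.

How high is it? The climb comes out as a barrier in electronic energy above the complex of the two partners at B3LYP-D3(BJ)/def2-SVP in the gas phase that comes to 9.4 kcal/mol. A single-point energy on the same geometry gives a barrier in electronic energy above the complex of the two partners at ωB97M-V/def2-TZVP//B3LYP-D3(BJ)/def2-SVP in the gas phase that comes to 11.6 kcal/mol.

Now the two new bonds, each on its own. For the carbon-carbon link, C8-C4 reaches half of its change at 47% of the stretch of the path in which the bonds change. For the nitrogen-carbon link, N3-C2 reaches half of its change at 56% of that stretch.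

Is there a stop on the way? By the computed profile, the path runs in one stage.

I go on to the product end and look at the same two bonds in the closed ring. There, 99% into the stretch of the path in which the bonds change, the electronic energy at B3LYP-D3(BJ)/def2-SVP in the gas phase stands at 45.7 kcal/mol below the complex of the two partners; C8-C4 is 1.53 Å long (bond order 1.00), N3-C2 is 1.71 Å long (0.86).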